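`C[C:4]#[N+:8][C-:3](C#N)[CH:10]=[C:7](C)[CH3:1]`

H1-C4 has to be made and H1-C1 has to be broken in this step: `C[C:4]#[N+:8][C-:3](C#N)[CH:10]=[C:7](C)[CH3:1]>>C/[CH:4]=[N:8]/[C:3](C#N)=[CH:10]\[C:7](C)=[CH2:1]`.

The step drawn here, read from left to right, is a [1,6] shift of hydrogen from a methyl group, cis to the dipole on the far carbon of the vinyl group, to the nitrile carbon of a C-vinyl nitrile ylide, giving a 2-azatriene.

Start with the left side. N8 carries the positive charge and is triple-bonded to C4, which holds a methyl group. C3, joined to N8, carries the negative charge and a cyano group. C3 is also joined to C10, C10 is double-bonded to C7, and C7 holds a methyl group plus the carbon C1, whose hydrogen H1 is the one that moves. On the right side no formal charge remains. C4 bears the former H1 and is double-bonded to N8, C3 is double-bonded to C10, and C1 is a methylene end double-bonded to C7. So the chain has to change as well: C1-C7 rises to a double bond, C10-C3 rises to a double bond, C7-C10 drops to a single bond, and N8-C4 goes from triple to double.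

That leaves plain questions for the saddle point. How long are the two bonds to H1 there? Has one of them run ahead of the other? How much has the chain changed by then?

The saddle point shows 1.42 Å for H1-C4 and 1.31 Å for H1-C1 at the transition state. For the rest of this reading, by bond order is meant the Wiberg bond order in the IAO basis, by charge the IAO charge, at B3LYP-D3(BJ)/def2-SVP. At that geometry the two bonds stand at an H1-C4 bond order of 0.40 at the transition state and an H1-C1 bond order of 0.53. As for progress, H1-C4 has covered 43% of the way to its product bond order, and H1-C1 has covered 44% of the way to its product bond order. H1-C1 and H1-C4 are about equally far along at the transition state, with a synchronicity of 0.99 at the transition state.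

On the chain, the optimised structure has a C1-C7 bond order of 1.25 at the transition state, a C10-C3 bond order of 1.26 and a C7-C10 bond order of 1.52. The nitrile end shows an N8-C4 bond order of 1.93.

Anyone picturing a bare proton hopping across will ask whether H1 changes its charge on the way. The calculation has 0.13 e on H1 at the reactant end of the path and 0.12 e on H1 at the transition state.

Where does all this put the saddle point? The saddle point is central, and the path runs in one stage.

Now the numbers a synthetic chemist looks for: how high is the climb, and where does the step end? Unless something else is named, an energy here is an enthalpy at PBE0-D3(BJ)/def2-TZVP on geometries from B3LYP-D3(BJ)/def2-SVP in the gas phase and a barrier is counted from the reactant at its lowest located minimum. The climb comes out as an 8.1 kcal/mol barrier in enthalpy above the reactant at its lowest located minimum at PBE0-D3(BJ)/def2-TZVP//B3LYP-D3(BJ)/def2-SVP in the gas phase. The step ends with a -23.8 kcal/mol reaction energy in enthalpy between the reactant and the product, each at its lowest located minimum at PBE0-D3(BJ)/def2-TZVP//B3LYP-D3(BJ)/def2-SVP in the gas phase.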